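`C/[C:6](C1OCCO1)=[S+:7]\[O-:4].C[C:1]#[CH:2]`

Start with the ring of reacting atoms at the saddle point: it has five members, C6, S7, O4, C2 and C1, and you can find every one of them in the reaction as drawn: `C/[C:6](C1OCCO1)=[S+:7]\[O-:4].C[C:1]#[CH:2]>>C[C@:6]1(C2OCCO2)[S:7][O:4][CH:2]=[C:1]1C`. What do you have on the left? One partner is `C/C(=[S+]\[O-])C1OCCO1` and the other is `C#CC`.

Take the sulfur partner. C6 is double-bonded to S7, and S7 carries O4. The drawing puts a formal plus on S7 and a formal minus on O4. C6 also bears a methyl group and a dioxolane ring, attached through the carbon between that ring's two oxygens.

Now the other partner, propyne. C1 carries the methyl group, C2 carries the hydrogen, and a triple bond joins the two.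

Where does each end of the alkyne go? Read the product, `C[C:1]1=[CH:2][O:4][S:7][C@:6]1(C)C1OCCO1`. C6 is bound to C1, the carbon with the methyl group, and O4 is bound to C2, the carbon with the hydrogen. So two new bonds form, C6-C1 and O4-C2, and a five-membered ring closes in the product. Walk round it and you pass C6, S7, O4, C2 and C1, then come back to C6.

What has become of the old bonds? C6-S7 drops to a single bond, and C1-C2 is a double bond in the product. S7 and O4 are joined by a single line on both sides of the arrow, and the formal charges are gone from the product. C6 now has four single bonds, to the methyl group, the dioxolane ring, S7 and C1, and the product is drawn with a defined configuration at that carbon.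

All of this belongs to the same step. How high is its barrier?

No structure was relaxed in a solvent: each number there rests on single points at the gas-phase geometries and is set against the gas phase; energies are electronic, at B3LYP-D3(BJ)/def2-SVP, the barrier counted from the complex of the two partners; 0.5 kcal/mol or less counts as about the same. The calculation finds a barrier of 23.3 kcal/mol in the gas phase. The conductor-like model raises the barrier by 1.4 kcal/mol in acetonitrile and raises it by 0.7 kcal/mol in toluene. SMD raises the barrier by 1.4 kcal/mol in acetonitrile and raises it by 0.9 kcal/mol in toluene. Which of the two continuum models is used, the conductor-like one or SMD, moves the barrier by no more than 0.5 kcal/mol for either solvent. Charges are IAO charges. The labelled atoms are C6, S7 and O4 of the sulfur partner and C1 and C2 of propyne, and at them C6-C1 and O4-C2 form, C6-S7 drops to a single bond, and C1-C2 passes from a triple to a double bond. The labelled atoms bear 0.51 e less charge, whatever its sign, at the transition state than at the reactant end of the path. Take 100 steps computed alike whose labelled atoms bear over 0.10 e less charge, signs aside, at the transition state: acetonitrile in the conductor-like model lowers the barrier in 30 of them, leaves it about the same in 35 and raises it in 35; this step is among the 35 with the higher barrier; in SMD acetonitrile raises this step's barrier. Oxidised sulfur needs a larger basis than def2-SVP. B3LYP-D3(BJ)/def2-SVP puts this step's gas-phase barrier too low: on the same geometries ωB97M-V/def2-TZVP gives 31.3 kcal/mol.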